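The (trimethylsilyl)methyl member: `C[Si](C)(C)[CH2:9][c:4]1[n:6][o:3][c:7](=O)[o:5]1>>C[Si](C)(C)[CH2:9][N:6]=[C:4]=[O:5].O=[C:7]=[O:3]`

The propyl member: `CC[CH2:9][c:4]1[n:6][o:3][c:7](=O)[o:5]1>>CC[CH2:9][N:6]=[C:4]=[O:5].O=[C:7]=[O:3]`

The two reactions drawn here belong to one class: read from left to right, each is a loss of carbon dioxide from a dioxazolone to an isocyanate (the Lossen type).

What stays the same in both reactions is the ring: five atoms with a carbonyl group on it. Going round it, the atoms are C4, N6, O3, C7 and O5, with O5 bonded back to C4. C7 carries the carbonyl oxygen, and C4 carries the side chain through its methylene carbon, C9. The bond changes are shared as well. C9-N6 forms. C9-C4 breaks, N6-O3 breaks and C7-O5 breaks. C4-O5 rises to a double bond and O3-C7 rises to a double bond. The ring is gone at the end: N6, C4 and O5 form the isocyanate chain, with C9 on N6, while C7, O3 and the carbonyl oxygen leave as carbon dioxide.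

The one change between the two lies in the group on C4. In the (trimethylsilyl)methyl member, C9 bears a silicon atom with three methyl groups. In the propyl member, C9 bears an ethyl chain. C9 itself is a reacting atom, gaining a bond to N6 and losing its bond to C4. The silicon atom in the (trimethylsilyl)methyl member and the neighbouring carbon of the ethyl chain in the propyl member are each bonded to that reacting atom, and the rest of each group lies further off.

Every barrier below is an electronic energy at B3LYP-D3(BJ)/def2-SVP; no lower barrier is named where the two lie within 1.0 kcal/mol; each structure is the one optimised in the gas phase, with the solvent model added by a single-point calculation; either member's barrier starts from the reactant at its lowest located minimum.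

For the (trimethylsilyl)methyl member the barrier in the gas phase is 38.1 kcal/mol, for the propyl member it is 39.2 kcal/mol; between the two lies a gap of 1.1 kcal/mol, the (trimethylsilyl)methyl member being the lower.

In a conductor-like polarizable continuum model of toluene one finds a barrier of 38.9 kcal/mol for the (trimethylsilyl)methyl member and of 39.9 kcal/mol for the propyl member: the two lie 1.0 kcal/mol apart, too close to call.

The change from the gas phase to the conductor-like model of toluene moves the (trimethylsilyl)methyl member's barrier by +0.8 kcal/mol and the propyl member's by +0.7 kcal/mol; taken as the propyl member's barrier less the (trimethylsilyl)methyl member's, the gap is +1.1 kcal/mol in the gas phase and +1.0 kcal/mol in the conductor-like model of toluene, a move of 0.1 kcal/mol.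

Across 269 counted pairs of 190 reactions in this class, a single barrier moves by a median of 0.4 kcal/mol, the gap of a pair by a median of 0.2 kcal/mol, signs left aside; eight of ten gaps stay within 0.5 kcal/mol; among the 63 pairs with a called gap in the gas phase the order is the same in the conductor-like model of toluene for 54, the other way round for none and too close to call for 9; this pair is one of those counted.

For a further pair of this class, the gap in the gas phase carries over to the conductor-like model of toluene as it is, within 0.5 kcal/mol in eight cases of ten; the barriers themselves move at least twice as far: 0.4 kcal/mol in the median against 0.2 kcal/mol; how true the continuum model is lies outside these numbers.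

Here the gap moves by 0.1 kcal/mol, which is within the allowance of 0.5 kcal/mol; the (trimethylsilyl)methyl member has the lower barrier in the gas phase; in the conductor-like model of toluene the two are too close to call.

How often such an estimate holds was counted on some computed cases of the class; for further cases it may hold less often.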